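The ring of `Clc1ccc([C:7]2=[CH:3][C@H:4]([SiH3:8])[CH:5]=[CH:9]2)cc1` has five carbons. The silyl group sits on C4, which also carries one hydrogen, and C3 and C5 are the ring neighbours of C4. The chlorophenyl group sits on C7, which is bonded to C3 and C9. C7 and C3 share one ring double bond, and C5 and C9 share the other.

The whole step as drawn is `Clc1ccc([C:7]2=[CH:3][C@H:4]([SiH3:8])[CH:5]=[CH:9]2)cc1>>Clc1ccc([C:7]2=[CH:9][C@@H:5]([SiH3:8])[CH:4]=[CH:3]2)cc1`. The step drawn here, read from left to right, is a [1,5]-sigmatropic shift of a silyl group around a cyclopentadiene ring.

Which bonds does that involve? Si8-C5 forms and Si8-C4 breaks. Within the ring, C4-C3 rises to a double bond and C9-C7 rises to a double bond, while C5-C9 drops to a single bond and C7-C3 drops to a single bond. The chlorophenyl group stays on C7, and the silyl group ends up on C5.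

The saddle point and the minima on both sides were optimised at B3LYP-D3(BJ)/def2-SVP in the gas phase. How high is the barrier to the passage of the silyl group from C4 to C5, and what energy separates the two sides? What follows is electronic energy at B3LYP-D3(BJ)/def2-SVP in the gas phase wherever nothing else is named, with each barrier counted from the reactant at its lowest located minimum. For this passage the calculation finds a 14.4 kcal/mol barrier in electronic energy above the reactant at its lowest located minimum at B3LYP-D3(BJ)/def2-SVP in the gas phase. The two sides of the step come out with a 0.0 kcal/mol reaction energy in electronic energy between the separate, relaxed molecules of the two sides at B3LYP-D3(BJ)/def2-SVP in the gas phase.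

What do single points on those same structures give? Take B3LYP-D3(BJ)/6-31G(d) to begin with, which keeps the functional and has another basis set. Its barrier comes out as a 14.4 kcal/mol barrier in electronic energy above the reactant at its lowest located minimum at B3LYP-D3(BJ)/6-31G(d)//B3LYP-D3(BJ)/def2-SVP in the gas phase. For the two sides it has a 0.0 kcal/mol reaction energy in electronic energy between the separate, relaxed molecules of the two sides at B3LYP-D3(BJ)/6-31G(d)//B3LYP-D3(BJ)/def2-SVP in the gas phase. Set against B3LYP-D3(BJ)/def2-SVP, B3LYP-D3(BJ)/6-31G(d)//B3LYP-D3(BJ)/def2-SVP moves the barrier, counted from the reactant at its lowest located minimum, by 0.0 kcal/mol, which counts as about the same, both in electronic energy in the gas phase.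

The next question concerns another functional with another basis set, M06-2X/6-311+G(d,p). What barrier stands there? On the same structures the step has a 12.5 kcal/mol barrier in electronic energy above the reactant at its lowest located minimum at M06-2X/6-311+G(d,p)//B3LYP-D3(BJ)/def2-SVP in the gas phase. The two sides come with a 0.0 kcal/mol reaction energy in electronic energy between the separate, relaxed molecules of the two sides at M06-2X/6-311+G(d,p)//B3LYP-D3(BJ)/def2-SVP in the gas phase. Set against B3LYP-D3(BJ)/def2-SVP, M06-2X/6-311+G(d,p)//B3LYP-D3(BJ)/def2-SVP lowers the barrier, counted from the reactant at its lowest located minimum, by 1.9 kcal/mol, both in electronic energy in the gas phase.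

What does the last set of single points give for the same two questions? On the same geometries the step has an 11.4 kcal/mol barrier in electronic energy above the reactant at its lowest located minimum at PBE0-D3(BJ)/def2-TZVP//B3LYP-D3(BJ)/def2-SVP in the gas phase. The two sides come out with a 0.0 kcal/mol reaction energy in electronic energy between the separate, relaxed molecules of the two sides at PBE0-D3(BJ)/def2-TZVP//B3LYP-D3(BJ)/def2-SVP in the gas phase. Set against B3LYP-D3(BJ)/def2-SVP, PBE0-D3(BJ)/def2-TZVP//B3LYP-D3(BJ)/def2-SVP lowers the barrier, counted from the reactant at its lowest located minimum, by 3.0 kcal/mol, both in electronic energy in the gas phase.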